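A: On seeing `O=[C:7]1[CH:5]=[CH:1]O[C@H:8]1O` beside `O=[C:7]=[CH:5][C@@H:1]1O[C@H:8]1O`, the forecaster thought of a shift of one carbon from one neighbour to another. It pictured C8 held between C7 and C1 at the saddle point.

B: Let me read the drawing for myself. The labelled reaction is `O=[C:7]1[CH:5]=[CH:1]O[C@H:8]1O>>O=[C:7]=[CH:5][C@@H:1]1O[C@H:8]1O`. In the reactant there is a ring of five atoms, and C8 carries a hydroxyl group. Between reactant and product C8-C7 breaks and C8-C1 forms. In the product C1, C8 and the ring oxygen make a ring of three atoms, and C7 is no longer in any ring. The reacting atoms C8, C7, C5 and C1 form a ring of four at the transition state. What did the forecaster make of the energy?

A: The forecaster reasoned that a conjugated five-membered ring would be given up for a small ring and a cumulated carbonyl group. It expected the step to cost energy for that reason. The forecaster judged that building the small ring and giving up conjugation would be the main costs. It thought that the oxygen substituents on C8 might support some positive charge there, which it expected to help somewhat. The barrier was expected to lie above that of ordinary pericyclic shifts.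

B: And the geometry?

A: The forecaster argued that an energy-consuming step should have a transition state like the product. The forming bond was expected to be fairly short already, and the breaking bond was expected to be stretched further than that.

B: Then to the calculation, geometry before energy.

A: The saddle point shows lengths of 1.85 Å for C8-C1 and 2.16 Å for C8-C7 at the transition state.

B: What do bond order and charge mean here?

A: A definition: by bond order is meant the Wiberg bond order in the IAO basis, by charge the IAO charge, at B3LYP-D3(BJ)/def2-SVP on the data set's geometries. The calculation gives C8-C1 with a bond order of 0.48 at the transition state and C8-C7 with a bond order of 0.30. On how far each has come: C8-C1 has made 50% of its change in bond order, and C8-C7 has made 67% of its change in bond order.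

B: And the two bonds that stay in place?

A: The calculation gives C7-C5 with a bond order of 1.47 and C1-C5 with a bond order of 1.24. On the average: the two forming and breaking bonds have made 58% of their change in bond order on average. The calculation also gives a synchronicity of 0.86 at the transition state.

B: Is there charge on the migrating carbon?

A: The calculation finds a charge of 0.14 e on C8 at the transition state, beside a charge of 0.40 e on C7 and a charge of 0.19 e on C1.

B: Now the energies. What is the convention?

A: For the energies, what follows is electronic energy at B3LYP-D3/TZVP in the gas phase wherever nothing else is named, with each barrier counted from the reactant as the data set optimised it on its own. The energies are the RGD1 data set's own, at B3LYP-D3/TZVP; the set assigned the saddle point to this reaction with a trained classifier and reports no path followed from it at a DFT level; bond orders and charges are ours, at B3LYP-D3(BJ)/def2-SVP on the data set's geometries. The calculation gives an 82.6 kcal/mol barrier in electronic energy at B3LYP-D3/TZVP in the gas phase (above the reactant as the data set optimised it on its own).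

B: And between the two sides?

A: The calculation gives a reaction energy of 29.3 kcal/mol in electronic energy at B3LYP-D3/TZVP in the gas phase (between the molecules of the two sides, each as the data set optimised it on its own). For the way back it gives a reverse barrier of 53.2 kcal/mol in electronic energy at B3LYP-D3/TZVP in the gas phase (above the product as the data set optimised it on its own).

B: Take the guesses one at a time. The new bond?

A: On that length, the blind forecast of 1.85 Å for C8-C1 at the transition state came out exactly right, which counts as a hit.

B: The bond being given up?

A: There, the forecast of 2.15 Å for C8-C7 came out 0.01 Å too short, which counts as a hit.

B: The look of the saddle point?

A: On its position, the blind forecast that the transition state would be late does not hold: this is a central transition state.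

B: And the height?

A: On the height, the blind forecast of 55.0 kcal/mol for the barrier in electronic energy at B3LYP-D3/TZVP in the gas phase (above the reactant as the data set optimised it on its own) came out 27.6 kcal/mol too low.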